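Two molecules meet here, `C[C:8](C)=[CH2:6]` and `C=C[NH:7][CH3:9]`. In the alkene, C8 carries two methyl groups and is doubly bonded to the terminal methylene carbon C6. In the amine, N7 carries a vinyl group, the hydrogen H7 and the methyl carbon C9, and H9 is one of the hydrogens on C9.

Which bonds must change? The products are `C=C[N:7]=[CH2:9]` and `C[CH:8](C)[CH3:6]`. H7 leaves nitrogen, so H7-N7 breaks and C8-H7 forms. H9 leaves the methyl carbon, so H9-C9 breaks and C6-H9 forms. C9-N7 rises to a double bond, and C8-C6 drops to a single bond. The reacting atoms C6, H9, C9, N7, H7 and C8 close a ring of six atoms at the transition state.

What would one expect from the structures alone? The forecaster reasoned that a ring of this kind should let both hydrogens travel at once through one transition state, so the path would run in one stage. It reasoned that the driving force should be moderate, and that giving up a hydrogen of a methyl carbon should cost a great deal. The forecaster judged the bond from nitrogen to hydrogen to be no weak bond either, so the barrier was expected to be high for a plain alkene as the receiver.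

On the sequence, the forecaster argued that H7-N7 should be the more polar and more easily stretched of the two breaking bonds. It thought that the lone pair on N7 could start building double-bond character toward C9 once H7 departs, and that H9 should loosen only afterwards. H7-N7 was therefore expected to change before C6-H9. With bond breaking in the foreground and no strong pull toward products, the forecaster expected a central transition state.

Two conventions come before any number. For the energies, unless something else is named, an energy here is an electronic energy at B3LYP-D3(BJ)/def2-SVP in the gas phase, and a barrier is counted from the complex of the two partners. For the bonds, bond orders are Wiberg bond orders in the IAO basis.

Where do the two hydrogens stand near the reactant end of the path? In the calculation, 3% into the stretch of the path in which the bonds change, the electronic energy at B3LYP-D3(BJ)/def2-SVP in the gas phase stands at 20.4 kcal/mol above the complex of the two partners; C6-H9 is 1.85 Å long (bond order 0.06), C8-H7 is 1.84 Å long (0.06), H9-C9 is 1.10 Å long (0.89), H7-N7 is 1.05 Å long (0.85).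

How high is the top? The path's own level has a barrier in electronic energy above the complex of the two partners at B3LYP-D3(BJ)/def2-SVP in the gas phase that comes to 47.1 kcal/mol. A single-point energy on the same geometry yields a barrier in electronic energy above the complex of the two partners at ωB97M-V/def2-TZVP//B3LYP-D3(BJ)/def2-SVP in the gas phase that comes to 56.2 kcal/mol. On the height, the blind forecast of 46.0 kcal/mol for the barrier in electronic energy above the complex of the two partners at B3LYP-D3(BJ)/def2-SVP in the gas phase came out 1.1 kcal/mol too low, which counts as a hit.

Where on the path does this top lie? The transition state comes at 39% of the stretch of the path in which the bonds change. The blind forecast that the transition state would be central holds: judged by how far the bond changes have come, the transition state is central.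

The next thing to look at is each hydrogen's distance to its old and its new partner on the product side. There, 76% into the stretch of the path in which the bonds change, the electronic energy at B3LYP-D3(BJ)/def2-SVP in the gas phase stands at 24.9 kcal/mol above the complex of the two partners; C6-H9 is 1.10 Å long (bond order 0.91), C8-H7 is 1.08 Å long (0.83), H9-C9 is 1.89 Å long (0.06), H7-N7 is 1.67 Å long (0.10).

How many stages does the path have? The blind forecast that the path would run in one stage holds: the path has a single stage.

What remains is the sequence of the two transfers. The nitrogen's hydrogen has this mark: H7-N7 is half changed at 43% of the stretch of the path in which the bonds change. For the new bond at the methylene carbon, C6-H9 is half changed at 36% of that stretch. As to which goes before the other, the blind forecast that H7-N7 would change before C6-H9 along the path has the numbers leaning against it: they put C6-H9 ahead, though not by enough on every measure for a firm call.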